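Start with the groups on the reacting atoms in `C/[N:2]=[C:3](\C1CC1)[N-:7][N+:4]#[C:9]c1cc(F)cc(F)c1>>C[n:2]1[c:3](C2CC2)[n:7][n:4][c:9]1-c1cc(F)cc(F)c1`: you find a methyl group on N2, a cyclopropyl group on C3, and on C9 a phenyl ring that carries two fluorine atoms, each meta to the ring carbon bonded to C9.

The step drawn here, read from left to right, is a ring closure of an N-imidoyl nitrile imine to a 4H-1,2,4-triazole.

What does the open chain of the reactant look like? Read it atom by atom: N2 is joined to C3 by a double bond, C3 to N7 by a single bond, N7 to N4 by a single bond, and N4 to C9 by a triple bond. Where are the charges? N7 bears the formal negative charge and N4 the formal positive charge. Which atoms meet? N2 stands at one end of this chain and C9 at the other, with C3, N7 and N4 between them. The new bond is C9-N2, and it closes a five-membered ring. What happens to the bonds of the chain? C3-N2 drops to a single bond, N7-C3 rises to a double bond, and C9-N4, triple in the reactant, becomes a double bond of the ring. In the product, `C[n:2]1[c:9](-c2cc(F)cc(F)c2)[n:4][n:7][c:3]1C1CC1`, the formal charges are gone and N2 has three carbon neighbours: the methyl carbon, C3 and C9.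

The geometries come from B3LYP-D3(BJ)/def2-SVP; the barriers, electronic energies in the gas phase, count from the reactant at its lowest located minimum. +0.1 kcal/mol: by so much this step's barrier moves from B3LYP-D3(BJ)/def2-SVP, 4.1 kcal/mol, to B3LYP-D3(BJ)/def2-TZVP, 4.2 kcal/mol. Among the 65 steps of its class computed alike the median move is -0.2 kcal/mol; between -0.5 kcal/mol and +0.2 kcal/mol lie eight of ten: this step lies inside that span. In the median the class hardly moves, by -0.2 kcal/mol: what matters is the allowance; what carries over to a next step computed alike is the barrier at B3LYP-D3(BJ)/def2-SVP plus the class's median, with an allowance of 0.4 kcal/mol, as an estimate of the barrier at B3LYP-D3(BJ)/def2-TZVP: of the steps counted, eight of ten or more bear that out. The bare distance between this step's two barriers is 0.1 kcal/mol; after the median is added the sum, 3.9 kcal/mol, stands 0.3 kcal/mol away, within the allowance; for this one step adding the median widens the miss. This step does not belong to the 65 steps counted.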